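Let us put the step on the board: `c1cccc(-c2c(-c3ccccc3)c([c:5](nn2)[O-:3])C(C)=O)c1.Fc1ccc([CH2:1][Br:2])cc1>>c1([c:5]([O:3][CH2:1]c2ccc(F)cc2)nnc(-c2ccccc2)c1-c1ccccc1)C(C)=O.[Br-:2]`. O3-C1 forms and C1-Br2 breaks: those are the two bonds we have to think about. As drawn, the step is a displacement of halide from an alkyl halide by an aryloxide. Now let us look at what sits on these atoms. In the substrate, O3 carries the formal negative charge and is bonded to C5, a carbon of a six-membered ring that holds two adjacent nitrogens. C5 has one of those nitrogens as a neighbour, and on its other side stands the ring carbon with the acetyl group; the next two ring carbons each bear a phenyl group. In the fluorobenzyl bromide, C1 is a methylene carbon, bonded to Br2 and to a benzene ring with fluorine para to it.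

That gives us our questions. How long are O3-C1 and C1-Br2 at the saddle? How much bond does each carry there? What happens to C5-O3, the other bond at O3? And which partner gives electrons?

For the bond that breaks, we begin with a C1-Br2 distance of 1.98 Å at the reactant end. Between the two partners we then read lengths of 1.95 Å for O3-C1 and 2.60 Å for C1-Br2 at the transition state. Beside these we set O3-C1 at 1.45 Å at the product end.

We turn to bond orders now, and we fix our terms: the charges and the Wiberg bond orders were taken from GFN2-xTB. Our two bonds come out with an O3-C1 bond order of 0.37 in the transition state and a C1-Br2 bond order of 0.39. Then C5-O3, the neighbour of the forming bond: here we find a C5-O3 bond order of 1.31.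

Next, the electrons. The substrate has given up charge at the saddle point, and the fluorobenzyl bromide has taken up charge at the saddle point.

That leaves the height of the step. Now the energy: the scale is gas-phase free energy (1 atm, 298 K, low modes after Grimme), from the complex of both partners, except where stated. Both geometries and energies were produced by a neural network potential named OrbMol v2. For this step the calculation shows a barrier of 17.9 kcal/mol. A single initial conformer lies behind the barrier. The potential imitates ωB97M-V with def2-TZVPD.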